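Anyone who has run a Curtius rearrangement will recognise these two acyl azides, `C[C@@H:6]([C:8](=O)[N:5]=[N+:7]=[N-:1])C(C)(C)C` and `COC(=O)C[C@H:6](C)[C:8](=O)[N:5]=[N+:7]=[N-:1]`. In both, the carbonyl carbon C8 carries the azide chain through N5 on one side and the carbon C6 on the other. C6 bears a hydrogen, a methyl group and one further group, and that third group is the only thing that differs. In one member it is tert-butyl, attached directly through its central carbon. In the other it is (methoxycarbonyl)methyl, where a methylene stands between C6 and the ester group. The drawn reaction is `CC(C)(C)[C@@H:6](C)[C:8](=O)[N:5]=[N+:7]=[N-:1]>>CC(C)(C)[C@@H:6](C)[N:5]=[C:8]=O.[N:7]#[N:1]`. C6-C8 breaks, C6-N5 forms and N5-N7 breaks, N7 and N1 leave as dinitrogen with N7-N1 rising to a triple bond, and C8-N5 rises to a double bond. The varied group therefore sits directly on an atom that loses one bond and gains another.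

Working from the structures alone, the forecaster reasoned that the barrier would depend on how well C6 could carry the partial positive charge expected on it during the move. The forecaster thought the tert-butyl group would feed electron density into C6 just when it was needed. The forecaster reasoned that the ester would draw electron density away from C6 through the methylene. The forecaster expected the tert-butyl member to have the lower barrier, by a gap typical of swapping a donating neighbour for a mildly withdrawing one on a migrating carbon.

Unless something else is named, an energy here is an electronic energy at ωB97M-V/def2-TZVP on geometries from B3LYP-D3(BJ)/def2-SVP in the gas phase, and a barrier is counted from the reactant at its lowest located minimum. On the order of the two members, the blind forecast that the tert-butyl member would have the lower barrier holds: the barrier in electronic energy above the reactant at its lowest located minimum at ωB97M-V/def2-TZVP//B3LYP-D3(BJ)/def2-SVP in the gas phase for the (methoxycarbonyl)methyl member, 27.8 kcal/mol, is higher than that for the tert-butyl member, 26.0 kcal/mol. The blind forecast of 2.0 kcal/mol for the gap by which the tert-butyl member would lie below the other, both barriers taken in electronic energy above the reactant at its lowest located minimum at ωB97M-V/def2-TZVP//B3LYP-D3(BJ)/def2-SVP in the gas phase, came out 0.2 kcal/mol too large, which counts as a hit. Set side by side, the barrier in electronic energy above the reactant at its lowest located minimum at ωB97M-V/def2-TZVP//B3LYP-D3(BJ)/def2-SVP in the gas phase of the (methoxycarbonyl)methyl member lies 1.8 kcal/mol above that of the tert-butyl member.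

The change was made at C6, and the question at the saddle point is what happens to the bonds around that atom. Bond orders are Wiberg bond orders in the IAO basis and charges are IAO charges, at B3LYP-D3(BJ)/def2-SVP. Going bond by bond and atom by atom, the two members are about the same in the C6-N5 distance, the C6-C8 distance, the N5-N7 distance, the charge on C6, the charge on C8, the charge on N5 and the charge on N7, all at the transition state. Now each member on its own: N5-N7 is further along than C6-N5 at the transition state of the tert-butyl member, and N5-N7 is further along than C6-C8 at the transition state of the tert-butyl member. Turning to the ester-bearing member, N5-N7 is further along than C6-N5 at the transition state of the (methoxycarbonyl)methyl member, and at the transition state of the (methoxycarbonyl)methyl member, C6-C8 is less advanced than N5-N7. Where on the path do these saddle points stand? The transition state is early in both members.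

The step ends at the isocyanate and dinitrogen, and there the reaction energy in electronic energy between the separate, relaxed molecules of the two sides at ωB97M-V/def2-TZVP//B3LYP-D3(BJ)/def2-SVP in the gas phase for the tert-butyl member, -54.8 kcal/mol, is lower than that for the (methoxycarbonyl)methyl member, -52.0 kcal/mol. Finally, the barrier in electronic energy above the reactant at its lowest located minimum at B3LYP-D3(BJ)/def2-SVP in the gas phase for the (methoxycarbonyl)methyl member, 36.1 kcal/mol, is higher than that for the tert-butyl member, 33.9 kcal/mol.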